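Question: for the shift of the allyl group from oxygen to ring carbon in `C=CCOc1ccccc1C1CC1`, how high is the barrier through the boat transition state, how long are the two reacting bonds there, and where along the path does that transition state stand?

The forecaster could see the two drawn structures, the bonds that change, the level, the medium and the boat shape that was asked about. It could see no energy, no length and no bond order. The drawn structures give this much. In the reactant `c1c(C2CC2)[c:8]([O:3][CH2:7][CH:6]=[CH2:11])[cH:9][cH:2][cH:5]1` the oxygen O3 sits on ring carbon C8 and carries the allyl chain C7, C6 and C11. One neighbour of C8 in the ring bears the cyclopropyl group. The other neighbour, C9, bears a hydrogen. In the product `C1=C(C2CC2)[C:8](=[O:3])[C@H:9]([CH2:11][CH:6]=[CH2:7])[CH:2]=[CH:5]1` the chain is attached to C9 through C11. C9-C11 forms and O3-C7 breaks. C8-O3 rises to a double bond and C7-C6 rises to a double bond, while C6-C11 drops to a single bond. The atoms O3, C7, C6, C11, C9 and C8 make up a ring of six at the transition state, and two further labelled atoms, C2 and C5, lie outside that ring.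

On the barrier, the forecaster reasoned that giving up the benzene ring's cyclic conjugation should make this shift costlier than its open-chain counterpart. It expected the boat arrangement to add a further cost, since the allyl fragment would lie eclipsed over the ring. The forecaster judged that the cyclopropyl group should have scant electronic effect on the forming bond. It also expected no help from any other substituent, and it thought that the absence of a solvent would keep the value on the high side.

On the geometry, the forecaster pictured a transition state that would be dissociative at the oxygen end. It expected the breaking bond to be considerably stretched. The forming bond should stay long, the forecaster reasoned, because bond making at a ring carbon of the arene would come slowly. The forecaster thought that the ring would remain mostly intact and that breaking would have progressed beyond making. With neither change expected to have gone a long way, its guess for the position was central.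

Now the calculation, beginning with geometry. The optimised saddle point is marked by a single imaginary frequency of 324i cm-1. For the new carbon-carbon bond the computed structure has C9-C11 measuring 2.30 Å at the transition state, on the way to C9-C11 measuring 1.57 Å at the product end of the path. The blind forecast of 2.25 Å for C9-C11 at the transition state is 0.05 Å shorter than the calculated value and counts as a hit. The ether bond starts with O3-C7 measuring 1.42 Å at the reactant end of the path, and the saddle point shows O3-C7 measuring 2.23 Å at the transition state. For this length, the forecast of 1.92 Å for O3-C7 is 0.31 Å shorter than the calculated value.

The next question is how far each bond has come, and a convention is needed for it: charges are IAO charges and bond orders are Wiberg bond orders in the IAO basis, at B3LYP-D3(BJ)/def2-SVP. At the saddle point the calculation finds a C9-C11 bond order of 0.33 at the transition state and an O3-C7 bond order of 0.24. Put as progress, C9-C11 stands at 34% of its change in bond order, and O3-C7 stands at 75% of its change in bond order. On average the two forming and breaking bonds stand at 55% of their change in bond order. On where the saddle point stands, the blind forecast that the transition state would be central holds: this is a central transition state.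

What remains is the height of the climb. The convention for energies is this: unless something else is named, an energy here is an electronic energy at ωB97M-V/def2-TZVP on geometries from B3LYP-D3(BJ)/def2-SVP in the gas phase, and a barrier is counted from the minimum at the reactant end of the path. The two ends of the path are separated by a reaction energy of 9.0 kcal/mol in electronic energy between the minima at the two ends of the path at ωB97M-V/def2-TZVP//B3LYP-D3(BJ)/def2-SVP in the gas phase. Passage through the boat costs a 43.0 kcal/mol barrier in electronic energy above the minimum at the reactant end of the path at ωB97M-V/def2-TZVP//B3LYP-D3(BJ)/def2-SVP in the gas phase. The blind forecast of 36.0 kcal/mol for the barrier in electronic energy above the minimum at the reactant end of the path at ωB97M-V/def2-TZVP//B3LYP-D3(BJ)/def2-SVP in the gas phase lies 7.0 kcal/mol under the calculated value.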